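Let us start with what the drawing shows. In `C[C:7](C)=[CH2:9]` the atom C7 carries two methyl groups and is doubly bonded to the methylene end C9. In `N[CH:8]=[O:6]` the atom C8 bears an amino group and one hydrogen and is doubly bonded to O6. The product `C[C:7]1(C)[O:6][CH:8](N)[CH2:9]1` is a ring of four atoms, in which C7 keeps its two methyl groups and C8 keeps its amino group.

We read the bond changes off these drawings. C9-C8 forms, and C7-O6 forms. C7-C9 drops to a single bond, and C8-O6 drops to a single bond as well. At the saddle point the reacting atoms form a ring of four atoms. We located that saddle point, and the minima on both sides of it, at B3LYP-D3(BJ)/def2-SVP, and every other level we discuss is a single point on those structures.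

Now we need a convention before any energy goes on the board: energies are given in electronic energy at B3LYP-D3(BJ)/def2-SVP in the gas phase, unless something else is named, and a barrier is counted from the separated molecules.

What is open? How high is the barrier for this step, and by how much does its value differ when we change the level? We take the shifts before the barriers, starting with the level nearest in name to the geometry's own. As the calculation has it, set against B3LYP-D3(BJ)/def2-SVP, B3LYP/def2-SVP//B3LYP-D3(BJ)/def2-SVP raises the barrier, counted from the separated molecules, by 5.1 kcal/mol, both in electronic energy in the gas phase. For the remaining level, set against B3LYP-D3(BJ)/def2-SVP, ωB97M-V/def2-TZVP//B3LYP-D3(BJ)/def2-SVP raises the barrier, counted from the separated molecules, by 1.7 kcal/mol, both in electronic energy in the gas phase.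

Then we write the barriers themselves under each other on the board, beginning with the geometry's own level. For it the calculation gives a barrier of 51.5 kcal/mol in electronic energy above the separated molecules at B3LYP-D3(BJ)/def2-SVP in the gas phase. Next to that we put a barrier of 56.6 kcal/mol in electronic energy above the separated molecules at B3LYP/def2-SVP//B3LYP-D3(BJ)/def2-SVP in the gas phase. The third line on the board is a barrier of 53.1 kcal/mol in electronic energy above the separated molecules at ωB97M-V/def2-TZVP//B3LYP-D3(BJ)/def2-SVP in the gas phase.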